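As drawn, the reacting atoms lie in the acyl azide group and at the ring carbon that carries it: `COCc1ccc[c:5]([C:9](=O)[N:1]=[N+:4]=[N-:8])c1>>COCc1ccc[c:5]([N:1]=[C:9]=O)c1.[N:4]#[N:8]`. As drawn, from left to right, this step is a Curtius rearrangement. The reactant `COCc1ccc[c:5]([C:9](=O)[N:1]=[N+:4]=[N-:8])c1` is built on a benzene ring of six carbon atoms with two substituents. The ring carbon C5 carries the acyl azide group, and the methoxymethyl group stands meta to it, with one ring carbon between them. None of the bonds of the methoxymethyl group changes, and no bond to hydrogen changes. C9 is the carbonyl carbon: it has a double bond to its oxygen, a single bond to the ring atom C5 and a single bond to N1. N1 opens a chain of three nitrogen atoms, N1, N4 and N8, drawn with two double bonds, a positive formal charge on N4 and a negative formal charge on N8. Two bonds break in this step and one forms. C5-C9 breaks and C5-N1 forms, so the ring atom C5 passes from C9 to the neighbouring N1. In the same step N1-N4 breaks, which separates N4 and N8 from the organic fragment. C9-N1 rises to a double bond, and N4-N8 becomes a triple bond. The products are the isocyanate `COCc1ccc[c:5]([N:1]=[C:9]=O)c1`, in which C9 bears two double bonds, one to N1 and one to its oxygen, and the nitrogen molecule `N#N`. Neither product carries a formal charge. The geometries come from B3LYP-D3(BJ)/def2-SVP; the barriers, electronic energies in the gas phase, count from the reactant at its lowest located minimum. This step's barrier reads 36.1 kcal/mol at M06-2X/def2-TZVP and 31.8 kcal/mol at ωB97M-V/def2-TZVP, a move by -4.3 kcal/mol. Eight of ten of the 203 steps of its class computed alike show a move between -4.3 kcal/mol and -3.4 kcal/mol, with a median of -3.8 kcal/mol: this step lies at the lower edge of that span. For a next step of this class computed alike: add the class's median to the barrier at M06-2X/def2-TZVP and allow for 0.5 kcal/mol: so near the sum came to the barrier at ωB97M-V/def2-TZVP in eight of ten or more of these steps. Held against this step: the sum, 32.3 kcal/mol, lies 0.5 kcal/mol from the barrier at ωB97M-V/def2-TZVP, 31.8 kcal/mol: inside the allowance.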